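Before anything else, read the groups off the drawing: `C[N+:3](=[CH2:2])[N-:5]C(=O)C(F)(F)F.CS(=O)(=O)[C:7](C)=[CH2:4]>>CS(=O)(=O)[C@@:7]1(C)[N:5](C(=O)C(F)(F)F)[N:3](C)[CH2:2][CH2:4]1`. As drawn, from left to right, this step is a 1,3-dipolar cycloaddition of an azomethine imine to an alkene.

What sits at the reacting atoms? Start with the left-hand molecule. N3 carries a methyl group, is double-bonded to the methylene carbon C2, and bears the formal positive charge. Its neighbour N5 bears the formal negative charge and the trifluoroacetyl group, whose carbonyl carbon is bonded directly to N5. Now turn to the alkene, the second molecule on the left. C4 is a bare methylene end, with two hydrogens beside its double bond to C7. C7 is the substituted end: you find a methyl group on it and a methylsulfonyl group, attached through sulfur.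

Which bonds are new on the product side? You can count two. C2-C4 joins the methylene carbon of the one molecule to the methylene end of the other, and N5-C7 joins the acylated nitrogen to the substituted alkene carbon. What is gone? C2-N3 drops to a single bond, and C4-C7 drops to a single bond. The formal charges on N3 and N5 are gone as well. The right-hand side is one neutral molecule with a five-membered ring, made up of C7, N5, N3, C2 and C4 in that order. What does C7 look like there? It carries four different groups, namely the methyl group, the methylsulfonyl group, N5 and C4, and the product is drawn with one configuration at that centre.

The two levels differ in how the energy is computed, not in the structures: the geometries are those of B3LYP-D3(BJ)/def2-SVP; a reaction energy is the difference between the separate, relaxed molecules of the two sides; the comparison is of electronic energies in the gas phase. This step's reaction energy reads -50.8 kcal/mol at B3LYP-D3(BJ)/def2-SVP and -47.9 kcal/mol at ωB97M-V/def2-TZVP; the shift is +2.9 kcal/mol. In this class, with 238 steps counted, the shift has a median of -1.9 kcal/mol, eight of ten from -2.9 kcal/mol to -0.7 kcal/mol; this step is among those counted and lies over that span. On a further step of the class, take 1.9 kcal/mol off the value at B3LYP-D3(BJ)/def2-SVP, and the result estimates that step's reaction energy at ωB97M-V/def2-TZVP; 1.2 kcal/mol is the margin, that span's farthest reach from its median; the margin tells how well the one level can stand in for the other in this class, not how accurate either is. On this step: -50.8 kcal/mol less 1.9 kcal/mol gives -52.7 kcal/mol; the value computed at ωB97M-V/def2-TZVP is -47.9 kcal/mol; the difference, 4.8 kcal/mol, is outside the margin.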